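`[H]/N=C(/C/[C:5](=[N:3]/[H])[CH2:7][CH3:4])NC`

Six atoms form the ring in which everything changes: N3, C5, C7, C4, H4 and H3. In the reactant `[H]/N=C(/C/[C:5](=[N:3]/[H])[CH2:7][CH3:4])NC` five of the six contacts around this ring are bonds. N3 carries H3 and is doubly bonded to C5. C5 holds the ethyl group through C7, C7 is bonded to C4, and C4 carries H4. The sixth contact, between H4 and H3, is the open one.

Which bonds have to change to reach `[H]/N=C(/C[C:5]#[N:3])NC`, `[CH2:4]=[CH2:7]` and `[H][H]`? H3-H4 forms. C4-H4 breaks, C7-C5 breaks and N3-H3 breaks. C7-C4 rises to a double bond, which gives ethene, and the imine at C5 and N3 is drawn as a nitrile in the product.

What sits next to the ring? C5 bears a methylene group that links it to an amidine carbon, which carries an imino nitrogen and a methylamino group. None of these atoms changes its bonds. One molecule stands on the reactant side and three stand on the product side.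

How long are the four forming and breaking contacts at the saddle point? The calculation gives 0.86 Å for H3-H4 and 1.64 Å for C4-H4 and 2.16 Å for C7-C5 and 1.51 Å for N3-H3 at the transition state.

How much bonding do these lengths stand for? A word on the measure: the bond orders are of Wiberg's kind, in the IAO basis and the charges are IAO charges, at B3LYP-D3(BJ)/def2-SVP on the data set's geometries. The hydrogen pair shows H3-H4 with a bond order of 0.60 at the transition state, and the two bonds that hold these hydrogens show C4-H4 with a bond order of 0.27 and N3-H3 with a bond order of 0.29. For the carbon skeleton the calculation gives C7-C5 with a bond order of 0.36 and C7-C4 with a bond order of 1.57. The imine bond appears as C5-N3 with a bond order of 2.49.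

How far has each bond come between the two sides? As shares of the change: H3-H4 stands at 60% of its change in bond order, and C7-C5 stands at 64% of its change in bond order. The calculation's verdict on this pair is that C7-C5 and H3-H4 are about equally far along at the transition state. For the nitrogen end, N3-H3 stands at 68% of its change in bond order at the transition state, and N3-H3 and C7-C5 are about equally far along at the transition state. For the remaining bond, C4-H4 stands at 72% of its change in bond order at the transition state.

Which side does the saddle point look like? Across the ring, on average the four forming and breaking bonds stand at 66% of their change in bond order, and the saddle point is late.

Do the two hydrogens that meet carry opposite charges? The calculation gives H4 with a charge of -0.03 e at the transition state and H3 with a charge of 0.10 e.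

Now the energies. On their convention: what follows is electronic energy at B3LYP-D3/TZVP in the gas phase wherever nothing else is named, with each barrier counted from the reactant as the data set optimised it on its own. The saddle point and the energies, at B3LYP-D3/TZVP, come from the RGD1 data set, which assigned the saddle point to this reaction with a trained classifier and reports no path followed from it at a DFT level; ours, on the data set's geometries, are the bond orders and charges, at B3LYP-D3(BJ)/def2-SVP.

How high is the climb to this ring? The calculation gives an 83.7 kcal/mol barrier in electronic energy at B3LYP-D3/TZVP in the gas phase (above the reactant as the data set optimised it on its own).

How do the two sides compare? The calculation gives a reaction energy in electronic energy at B3LYP-D3/TZVP in the gas phase (between the molecules of the two sides, each as the data set optimised it on its own) that comes to 45.9 kcal/mol.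

What does the way back cost, with three molecules meeting in one ring? The calculation gives a 37.8 kcal/mol reverse barrier in electronic energy at B3LYP-D3/TZVP in the gas phase (above the separate products, each as the data set optimised it on its own).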